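What does this molecule do as it gives up its nitrogen, and how high is the barrier of that step?

Let us take it from the structures as drawn: `COC(OC)[CH2:8][C:6](=O)[CH:3]=[N+:9]=[N-:1]>>COC(OC)[CH2:8][CH:3]=[C:6]=O.[N:9]#[N:1]`. As drawn, from left to right, this step is a Wolff rearrangement.

Start on the left, at the three carbons that react. C6 is a carbonyl carbon: it carries a double bond to oxygen and single bonds to C3 and C8. C3, on one side of it, bears one hydrogen and the diazo group, with a double bond to N9 and, from N9, a double bond on to the terminal N1. As drawn, N9 carries a formal positive charge and N1 a formal negative one, so the molecule as a whole is neutral. C8, on the other side of C6, is a methylene carbon. Its other carbon neighbour bears one hydrogen and two methoxy groups; that acetal carbon and its two oxygens take part in none of the bond changes.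

Now count what must change. Two bonds break: C3-N9, which frees N9 and N1 as one molecule, and C8-C6, which takes the methylene carbon off the carbonyl carbon. One bond forms: C8-C3, so the methylene carbon, with its acetal carbon, now stands on the carbon that held the diazo group. C6-C3 rises to a double bond. N9 and N1 leave as dinitrogen, joined by a triple bond, with the formal charges gone. In the product, C3 bears its hydrogen, C8 and the double bond to C6, and C6 bears two double bonds, one to C3 and one to oxygen.

Both barriers count from the reactant at its lowest located minimum, at B3LYP-D3(BJ)/def2-SVP in the gas phase, with geometries and harmonic frequencies of that level; in this class one molecule passes through the saddle point. Zero-point energy is what a molecule's vibrations keep at absolute zero; a barrier takes in its change from starting point to saddle point. This reaction's barrier: 43.4 kcal/mol in electronic energy, 39.7 kcal/mol with zero-point energy; the correction is -3.7 kcal/mol. In the 104 reactions counted for this class the median correction is -3.6 kcal/mol, four in five from -3.9 kcal/mol to -3.3 kcal/mol. Taking 3.6 kcal/mol off the electronic barrier of each of these reactions gave the one with zero-point energy to within 0.3 kcal/mol in at least four cases in five: the margin to keep. What the median correction gives here, 39.8 kcal/mol, misses the computed 39.7 kcal/mol by 0.1 kcal/mol: inside the margin. This step's electronic barrier is better taken from ωB97M-V/def2-TZVP, which on the same geometries gives 32.3 kcal/mol.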